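`[CH2:9]=[N+:4]=[N-:6].FC(F)(F)Oc1ccc([C:2]#[N:3])cc1`

C9-C2 and N6-N3 are the two bonds that have to be made in `[CH2:9]=[N+:4]=[N-:6].FC(F)(F)Oc1ccc([C:2]#[N:3])cc1>>FC(F)(F)Oc1ccc([C:2]2=[N:3][N:6]=[N:4][CH2:9]2)cc1`. The step drawn here, read from left to right, is a 1,3-dipolar cycloaddition of a diazo compound to a cyano group. The left side holds two separate molecules. The first, `[CH2:9]=[N+:4]=[N-:6]`, is diazomethane, a chain of three heavy atoms, C9, N4 and N6, with a formal plus charge on the middle nitrogen N4 and a formal minus charge on the end nitrogen N6. The second, `[N:3]#[C:2]c1ccc(OC(F)(F)F)cc1`, is a benzonitrile, and its cyano group is C2 triple-bonded to N3. The right side holds one molecule, `FC(F)(F)Oc1ccc([C:2]2=[N:3][N:6]=[N:4][CH2:9]2)cc1`, with a five-membered ring made of C2, N3, N6, N4 and C9 and no formal charges. C9-C2 is a new carbon-carbon bond, running from the methylene carbon of the diazo compound to the nitrile carbon. N6-N3 is a new nitrogen-nitrogen bond, running from the end nitrogen of the diazo compound to the nitrile nitrogen. No pair of atoms loses its bond altogether in the drawing. C9-N4 drops to a single bond. C2-N3, a triple bond on the left, is drawn as a double bond on the right. The reacting carbon C9 is an unsubstituted methylene end, and in the product it is the one ring atom with no double bond. The reacting carbon C2 bears the aryl ring, which has a trifluoromethoxy group in the para position. Throughout this class two molecules become one; each reaction energy is the difference between the separate, relaxed molecules of the two sides: what the product side has, less what the reactant side has; the geometries, the harmonic frequencies and the energies all come from one level, B3LYP-D3(BJ)/def2-SVP in the gas phase. This step's reaction energy: -14.4 kcal/mol in electronic energy, -9.9 kcal/mol with zero-point energy; the correction is +4.5 kcal/mol. Joining two molecules into one turns part of their free motion into vibrations; each vibration holds zero-point energy even at absolute zero, and the product side carries more of that energy. Whatever the class, over 22,029 computed steps in which two molecules become one, the largest with 28 non-hydrogen atoms, the middle one of the corrections is +4.5 kcal/mol; four in five stay between +3.4 kcal/mol and +5.6 kcal/mol; where no class is known, add 4.5 kcal/mol to the electronic reaction energy and keep a margin of 1.1 kcal/mol. That count is mostly of cycloadditions, though, and a whole class of any kind can lie outside its margin. In this one class 63 steps are counted: median correction +4.0 kcal/mol, four fifths of them between +3.2 kcal/mol and +4.6 kcal/mol; this step's own correction lies inside that range. With the class known, add 4.0 kcal/mol to a further step's electronic reaction energy to get the one with zero-point energy, with a margin of 0.8 kcal/mol, as far as that range reaches from the median; the two margins come from how far the corrections scatter; the error of the level itself is in neither. For this step the coarser estimate, -9.9 kcal/mol, meets the computed value to the tenth. By the class's median, -14.4 kcal/mol plus 4.0 kcal/mol, the estimate for this step is -10.4 kcal/mol: a gap of 0.5 kcal/mol to the computed -9.9 kcal/mol, inside the class's margin of 0.8 kcal/mol; on this step the rule by the count of molecules is the closer of the two.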